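`CO[C@@H:4]1[C:6](=O)[CH:2]=[C:1]1O[Si](C)(C)C>>CO/[CH:4]=[C:1](/O[Si](C)(C)C)[CH:2]=[C:6]=O`

`CCC(=O)[C:1]1=[CH:2][C:6](=O)[C@@H:4]1OC>>CCC(=O)/[C:1]([CH:2]=[C:6]=O)=[CH:4]/OC`

Read from left to right, both reactions drawn here are of one class: each is an electrocyclic ring opening of a cyclobutenone to a vinylketene.

One group separates the two reactants: the trimethylsiloxy member carries a trimethylsiloxy group on C1, bonded through its oxygen, and the propanoyl member carries a propanoyl group at that position, bonded through its carbonyl carbon. The rest of the drawn skeleton is common to both. Each reactant is a cyclobutenone, a four-membered ring of carbon atoms with one double bond in the ring and one ring carbonyl group. The ring runs C1, C2, C6, C4 in both members: C1 bears the varied group, C2 bears a hydrogen, C6 is the carbonyl carbon, and C4 bears a hydrogen and a methoxy group. C6-C4 breaks in both reactions. C1-C4 rises to a double bond, C2-C1 drops to a single bond, and C6-C2 rises to a double bond. The varied group stands on neither end of the broken bond: its carbon neighbour in the ring, C4, is one of those ends, and C1 keeps all its substituents. Each product is an open chain in which C1 carries the varied group and the ketene unit made of C2, C6 and the oxygen on C6, and is doubly bonded to C4, which keeps the methoxy group.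

The kind of energy and the medium stay the same throughout: electronic energy, in the gas phase; no lower barrier is named where the two lie within 1.0 kcal/mol; the zero of both barriers is the reactant at its lowest located minimum; no structure is optimised anew for either level: the geometries are those of B3LYP-D3(BJ)/def2-SVP.

At B3LYP/def2-SVP the barrier is 35.8 kcal/mol for the trimethylsiloxy member and 33.4 kcal/mol for the propanoyl member; between the two lies a gap of 2.4 kcal/mol, the propanoyl member being the lower.

For the trimethylsiloxy member the barrier at B3LYP-D3(BJ)/def2-SVP is 35.2 kcal/mol, for the propanoyl member it is 32.8 kcal/mol, a gap of 2.4 kcal/mol with the propanoyl member as the lower.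

Going from B3LYP/def2-SVP to B3LYP-D3(BJ)/def2-SVP, the barrier of the trimethylsiloxy member moves by -0.6 kcal/mol, that of the propanoyl member by -0.6 kcal/mol; the gap, the propanoyl member's barrier less the trimethylsiloxy member's, stays at -2.4 kcal/mol: no move, to the tenth.

Over 350 counted pairs, made of 307 reactions of this class, barriers move by 0.6 kcal/mol in the median, gaps by 0.3 kcal/mol, each taken without its sign; in eight of ten pairs the gap moves by 0.7 kcal/mol at most; among the 221 pairs with a called gap at B3LYP/def2-SVP the order is the same at B3LYP-D3(BJ)/def2-SVP for 211, the other way round for none and too close to call for 10; the count holds this pair too.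

As for a further pair of this class, take the gap at B3LYP/def2-SVP as the estimate of the gap at B3LYP-D3(BJ)/def2-SVP, usually to within 0.7 kcal/mol; the barriers themselves move at least twice as far: 0.6 kcal/mol in the median against 0.3 kcal/mol; what is counted is how the change of level carries through a pair, not the error of either level.

Worked on this pair: a move of 0.0 kcal/mol, within the 0.7 kcal/mol that eight of ten keep; and the order stands: the lower barrier is the propanoyl member's at B3LYP/def2-SVP and at B3LYP-D3(BJ)/def2-SVP.

How often such an estimate holds was counted on some computed cases of the class; for further cases it may hold less often.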